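`CC(C)[N:5]=[N+:7]=[N-:1].FC(F)C[C:3]#[CH:6]>>CC(C)[n:5]1[n:7][n:1][cH:6][c:3]1CC(F)F`

`C=C[N:5]=[N+:7]=[N-:1].FC(F)C[C:3]#[CH:6]>>C=C[n:5]1[n:7][n:1][cH:6][c:3]1CC(F)F`

One class holds both reactions shown: taken from left to right as drawn, either one is a 1,3-dipolar cycloaddition of an azide to an alkyne.

Both reactions share one partner on the left-hand side, the alkyne `[CH:6]#[C:3]CC(F)F`, whose terminal carbon C6 bears a hydrogen and whose internal carbon C3 bears a difluoroethyl group. Beside it stands an azide, a chain of the three nitrogens N5, N7 and N1, with a positive formal charge on N7 and a negative one on N1: `CC(C)[N:5]=[N+:7]=[N-:1]` in the isopropyl member, `C=C[N:5]=[N+:7]=[N-:1]` in the vinyl member. The right-hand side of each reaction is one molecule with a five-membered ring of N5, N7, N1, C6 and C3: `CC(C)[n:5]1[n:7][n:1][cH:6][c:3]1CC(F)F` for the isopropyl member, `C=C[n:5]1[n:7][n:1][cH:6][c:3]1CC(F)F` for the vinyl member. Two bonds form, N5-C3 and N1-C6, and they close the ring. As drawn, no pair of bonded atoms is parted: N7-N1, double on the left, and C3-C6, triple on the left, both stand on the right as ring bonds. The two formal charges are gone. The one group that is changed is the group on N5: isopropyl, bonded through its central carbon, in the isopropyl member; vinyl, bonded through a carbon of its double bond, in the vinyl member. On both sides this group sits directly on N5, an atom whose bonds change: on the end nitrogen of the azide on the left, on a ring nitrogen bonded to C3 on the right.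

The same structures, those optimised at B3LYP-D3(BJ)/def2-SVP, are used at both levels; only the level changes; the reaction energies stay electronic and in the gas phase; lower means further towards the negative; at 1.0 kcal/mol or less apart, two reaction energies are too close to call; for both members the reaction energy is taken between the separate, relaxed molecules of the two sides, right-hand side less left-hand side.

At B3LYP/def2-SVP the reaction energy of the isopropyl member is -69.7 kcal/mol and that of the vinyl member -66.5 kcal/mol; the two differ by 3.2 kcal/mol, with the isopropyl member the lower.

The isopropyl member's reaction energy at B3LYP-D3(BJ)/def2-SVP amounts to -76.8 kcal/mol, the vinyl member's to -72.4 kcal/mol: the isopropyl member is lower in reaction energy by 4.4 kcal/mol.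

The vinyl member's reaction energy less the isopropyl member's equals the energy of an exchange on paper, in which the vinyl member's reaction runs forwards and the isopropyl member's backwards.

On going from B3LYP/def2-SVP to B3LYP-D3(BJ)/def2-SVP the reaction energy of the isopropyl member shifts by -7.1 kcal/mol, the one of the vinyl member by -5.9 kcal/mol; the difference was +3.2 kcal/mol and becomes +4.4 kcal/mol: a change of 1.2 kcal/mol.

The count for this class covers 697 pairs built from 504 reactions: the median shift of a reaction energy is 6.4 kcal/mol in size, the median change of a difference 0.5 kcal/mol; eight in ten differences change by 1.0 kcal/mol or less; of 446 pairs with a lower member at B3LYP/def2-SVP, that member is still the lower at B3LYP-D3(BJ)/def2-SVP in 388, the other one in 4, and the call is too close in 54; the pairs counted for the class include this pair.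

Given a further pair from this class, the difference at B3LYP/def2-SVP serves as the estimate at B3LYP-D3(BJ)/def2-SVP, to within 1.0 kcal/mol eight times out of ten; the lower member stays the lower in 388 of 446 pairs that can be ranked; single reaction energies are shifted at least twice as much, 6.4 kcal/mol against 0.5 kcal/mol in the median; whether either level is right in itself, these counts do not say.

Carried over unchanged, this pair's difference would be off by 1.2 kcal/mol, outside the 1.0 kcal/mol allowed; the isopropyl member stays the lower member, at B3LYP/def2-SVP and at B3LYP-D3(BJ)/def2-SVP.

How often such an estimate holds was counted on some computed cases of the class; for further cases it may hold less often.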